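`CC[C:7](C)=[N+:5]=[N-:4].COC(=O)OC[C:6]#[CH:8]>>CC[C@@:7]1(C)[N:5]=[N:4][CH:8]=[C:6]1COC(=O)OC`

`CC[C:7](C)=[N+:5]=[N-:4].COC(=O)CC[C:6]#[CH:8]>>CC[C@:7]1(C)[N:5]=[N:4][CH:8]=[C:6]1CCC(=O)OC`

The two reactions shown share their class: either one, taken from left to right as drawn, is a 1,3-dipolar cycloaddition of a diazo compound to an alkyne.

One change separates the two reactions: the methoxycarbonyloxy member has a methoxycarbonyloxy group where the (methoxycarbonyl)methyl member has a (methoxycarbonyl)methyl group. Left-hand side, both members: the same diazo compound, with ethyl and methyl on C7, then N5 and the terminal N4, plus a terminal alkyne, with C6 triple-bonded to C8, a hydrogen on C8 and a methylene carbon on C6. Right-hand side, both members: one molecule, built on a five-membered ring of C7, N5, N4, C8 and C6. New in it are two bonds, C7-C6 and N4-C8. No link between two atoms is gone outright. C7-N5 drops to a single bond, and C6-C8 drops to a double bond. The formal charges on N5 and N4 are gone too. Now the changed group. On the left it stands on the methylene carbon attached to C6, one carbon away from C6, and on none of the atoms whose bonds change. On the right it keeps that place, with C6 now a ring atom.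

At neither level is a structure relaxed again: reactants and products stand as optimised at B3LYP-D3(BJ)/def2-SVP; which member has the lower, that is the more negative, reaction energy is said only for differences above 1.0 kcal/mol; the four reaction energies are electronic energies, computed for the gas phase; either member's reaction energy is a difference between the separate, relaxed molecules of the two sides: right-hand side less left-hand side.

The methoxycarbonyloxy member's reaction energy at B3LYP-D3(BJ)/def2-SVP amounts to -61.1 kcal/mol, the (methoxycarbonyl)methyl member's to -59.4 kcal/mol: the methoxycarbonyloxy member is lower in reaction energy by 1.7 kcal/mol.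

Taken at ωB97M-V/def2-TZVP, the reaction energy is -63.5 kcal/mol in the methoxycarbonyloxy member's case and -61.8 kcal/mol in the (methoxycarbonyl)methyl member's: a difference of 1.7 kcal/mol, and the methoxycarbonyloxy member lies lower.

Run the (methoxycarbonyl)methyl member's reaction forwards and the methoxycarbonyloxy member's backwards, on paper: the energy of that exchange is the (methoxycarbonyl)methyl member's reaction energy less the methoxycarbonyloxy member's.

On going from B3LYP-D3(BJ)/def2-SVP to ωB97M-V/def2-TZVP the reaction energy of the methoxycarbonyloxy member shifts by -2.4 kcal/mol, the one of the (methoxycarbonyl)methyl member by -2.4 kcal/mol; the difference is +1.7 kcal/mol both times: unchanged to the tenth.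

The count for this class covers 566 pairs built from 491 reactions: signs aside, the median is 2.5 kcal/mol for a reaction energy's shift and 0.5 kcal/mol for a difference's change, and 1.4 kcal/mol bounds the change in eight pairs out of ten; ranking is possible at B3LYP-D3(BJ)/def2-SVP for 448 pairs: at ωB97M-V/def2-TZVP the ranking comes out the same in 405, opposite in 11, too close to call in 32; this pair was itself counted for the class.

On a further pair from this class, take the difference as it stands at B3LYP-D3(BJ)/def2-SVP and use that value at ωB97M-V/def2-TZVP: eight pairs out of ten stay within 1.4 kcal/mol; in 405 of the 448 ranked pairs the lower member stays the same; for a single reaction energy the median shift is 2.5 kcal/mol: at least twice a difference's 0.5 kcal/mol; the counts compare one setting with the other and give no verdict on either level.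

In this pair the difference is the same to the tenth at both settings, within the rule's 1.4 kcal/mol; the ranking is the same both times: the methoxycarbonyloxy member lies lower at B3LYP-D3(BJ)/def2-SVP and at ωB97M-V/def2-TZVP.

How often such an estimate holds was counted on some computed cases of the class; for further cases it may hold less often.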